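`CO[B-:1](OC)([CH2:2]C#N)[O:4][OH:6]`

Boron B1 carries a formal negative charge and four groups: two methoxy groups, a cyanomethyl group bound through its methylene carbon C2, and a hydroperoxide group bound through O4, whose outer oxygen O6 bears a hydrogen. The cyano group stays on C2 on both sides of the step, which is drawn as `CO[B-:1](OC)([CH2:2]C#N)[O:4][OH:6]>>CO[B-:1](OC)([O:4][CH2:2]C#N)[OH:6]`.

Which bonds must change? C2-O4 and B1-O6 form, while C2-B1 and O4-O6 break. On the right, B1 still bears both methoxy groups and the negative charge, and its other two groups are a hydroxyl group through O6 and a cyanomethoxy group through O4. As drawn, from left to right, this step is a 1,2-shift of a carbon group from boron to oxygen in the hydroperoxide adduct of a boronic ester or a borane, the kind of step met in its oxidation.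

What should set the height of the barrier? The forecaster reasoned that the weak O4-O6 bond would drive the migration. The forecaster judged the cyanomethyl group to be a poor migrator next to an ordinary alkyl or aryl group. The forecaster mistakenly thought that the cyano group would also make the C2-B1 bond shorter and stronger, whereas this group stabilises negative charge on C2 and, if anything, makes that bond longer and more labile. In the forecaster's view, both the poor migrating ability and the supposedly stronger bond should raise the barrier above that of a simple alkyl group. Against this, the forecaster argued that the two methoxy groups would push electron density into the migrating bond and that the anionic charge would help expel hydroxide.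

And what should the step release? The forecaster reasoned that a weak oxygen-oxygen bond and a carbon-boron bond would be traded for a carbon-oxygen bond and a very strong boron-oxygen bond. It argued that four oxygen atoms on boron would stabilise the negative charge better than three oxygens and a carbon.

How high is the saddle point? Unless something else is named, an energy here is an electronic energy at ωB97M-V/def2-TZVP on geometries from B3LYP-D3(BJ)/ma-def2-SVP (with p functions on hydrogen) in a conductor-like polarizable continuum model of water, and a barrier is counted from the reactant at its lowest located minimum; the geometries were optimised in that medium too. The calculation places it at a barrier in electronic energy above the reactant at its lowest located minimum at ωB97M-V/def2-TZVP//B3LYP-D3(BJ)/ma-def2-SVP (with p functions on hydrogen) in a conductor-like polarizable continuum model of water that comes to 35.0 kcal/mol. The blind forecast of 18.0 kcal/mol for the barrier in electronic energy above the reactant at its lowest located minimum at ωB97M-V/def2-TZVP//B3LYP-D3(BJ)/ma-def2-SVP (with p functions on hydrogen) in a conductor-like polarizable continuum model of water lies 17.0 kcal/mol under the calculated value.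

What happens to that figure when the kind of energy changes? Zero-point energy brings a barrier in electronic energy with zero-point energy above the reactant at its lowest located minimum at ωB97M-V/def2-TZVP//B3LYP-D3(BJ)/ma-def2-SVP (with p functions on hydrogen) in a conductor-like polarizable continuum model of water that comes to 32.6 kcal/mol. For the enthalpy, the step has a barrier in enthalpy above the reactant at its lowest located minimum at ωB97M-V/def2-TZVP//B3LYP-D3(BJ)/ma-def2-SVP (with p functions on hydrogen) in a conductor-like polarizable continuum model of water that comes to 33.2 kcal/mol.

The next quantity is the one that enters a rate: the work it takes to bring the reactant to the saddle point at fixed temperature and pressure. Its harmonic form gives a barrier in free energy (harmonic, 1 atm) above the reactant at its lowest located minimum at ωB97M-V/def2-TZVP//B3LYP-D3(BJ)/ma-def2-SVP (with p functions on hydrogen) in a conductor-like polarizable continuum model of water that comes to 31.8 kcal/mol. Treating the low modes differently gives a barrier in free energy (low modes after Grimme, 1 atm) above the reactant at its lowest located minimum at ωB97M-V/def2-TZVP//B3LYP-D3(BJ)/ma-def2-SVP (with p functions on hydrogen) in a conductor-like polarizable continuum model of water that comes to 31.9 kcal/mol.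

The standard state remains to be changed. The harmonic treatment then has a barrier in free energy (harmonic, 1 M) above the reactant at its lowest located minimum at ωB97M-V/def2-TZVP//B3LYP-D3(BJ)/ma-def2-SVP (with p functions on hydrogen) in a conductor-like polarizable continuum model of water that comes to 31.8 kcal/mol. The treatment of the low modes after Grimme has a barrier in free energy (low modes after Grimme, 1 M) above the reactant at its lowest located minimum at ωB97M-V/def2-TZVP//B3LYP-D3(BJ)/ma-def2-SVP (with p functions on hydrogen) in a conductor-like polarizable continuum model of water that comes to 31.9 kcal/mol.

Does the choice of functional and basis set move the barrier? Keeping the structures of the saddle point and of the minima on both sides as B3LYP-D3(BJ)/ma-def2-SVP (with p functions on hydrogen) gave them, the barrier in electronic energy above the reactant at its lowest located minimum in a conductor-like polarizable continuum model of water is 23.0 kcal/mol at B3LYP-D3(BJ)/ma-def2-SVP (with p functions on hydrogen), 21.4 kcal/mol at B3LYP-D3(BJ)/def2-TZVP, 36.0 kcal/mol at M06-2X/def2-TZVP and 35.0 kcal/mol at ωB97M-V/def2-TZVP.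

And the surrounding medium? Going from the gas phase to a conductor-like polarizable continuum model of water at B3LYP-D3(BJ)/ma-def2-SVP (with p functions on hydrogen), both on the geometries optimised in a conductor-like polarizable continuum model of water, in electronic energy, moves the barrier, counted from the reactant at its lowest located minimum, by 0.6 kcal/mol, which counts as about the same. Next, going from the gas phase to a conductor-like polarizable continuum model of acetonitrile at B3LYP-D3(BJ)/ma-def2-SVP (with p functions on hydrogen), both on the geometries optimised in a conductor-like polarizable continuum model of water, in electronic energy, moves the barrier, counted from the reactant at its lowest located minimum, by 0.6 kcal/mol, which counts as about the same. Finally, going from the gas phase to a conductor-like polarizable continuum model of dichloromethane at B3LYP-D3(BJ)/ma-def2-SVP (with p functions on hydrogen), both on the geometries optimised in a conductor-like polarizable continuum model of water, in electronic energy, moves the barrier, counted from the reactant at its lowest located minimum, by 0.6 kcal/mol, which counts as about the same.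

Where does the step lead? The step shows a reaction energy in electronic energy between the minima at the two ends of the path at B3LYP-D3(BJ)/ma-def2-SVP (with p functions on hydrogen) in a conductor-like polarizable continuum model of water that comes to -71.8 kcal/mol. It also shows a reaction energy in electronic energy between the minima at the two ends of the path at ωB97M-V/def2-TZVP//B3LYP-D3(BJ)/ma-def2-SVP (with p functions on hydrogen) in a conductor-like polarizable continuum model of water that comes to -72.1 kcal/mol. The calculation adds a reaction energy in electronic energy between the separate, relaxed molecules of the two sides at ωB97M-V/def2-TZVP//B3LYP-D3(BJ)/ma-def2-SVP (with p functions on hydrogen) in a conductor-like polarizable continuum model of water that comes to -71.7 kcal/mol. The blind forecast of -65.0 kcal/mol for the reaction energy in electronic energy between the separate, relaxed molecules of the two sides at ωB97M-V/def2-TZVP//B3LYP-D3(BJ)/ma-def2-SVP (with p functions on hydrogen) in a conductor-like polarizable continuum model of water lies 6.7 kcal/mol over the calculated value.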